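Take `C[c:8]1nc[cH:7][n:2][n:6]1.CC(C)(C)[C:5]#[CH:4]>>CC(C)(C)[c:5]1[cH:7]cn[c:8](C)[cH:4]1.[N:2]#[N:6]`: which bonds have to be made and broken? C8-C4 and C7-C5 form, C8-N6 and N2-C7 break. As drawn, from left to right, this step is a Diels-Alder reaction of a triazine or pyridazine with an alkyne in which dinitrogen leaves in the same kinetic step. From the saddle point the path followed at this level leads down to the aromatic ring and dinitrogen and passes the bicyclic adduct's geometry without stopping at a minimum. What is the molecule on the left? It is a triazine, a six-membered ring of three carbons and three nitrogens, and N2 and N6 are the two adjacent nitrogens of that ring. Neither of them carries a substituent. C8 lies between N6 and the third ring nitrogen and carries a methyl group. C7 is bonded to N2 and carries a hydrogen. And its partner? It is a terminal alkyne: C4 carries a hydrogen, and C5 carries a tert-butyl group. C4-C5 is drawn as the triple bond of that alkyne and stands in the product as a bond of the new ring. Where do the atoms end up? N2 and N6 leave as dinitrogen, with N6-N2 drawn as its triple bond. The six-membered ring of the product is a pyridine, in which C8 is bonded to C4, C4 to C5 and C5 to C7, and the third nitrogen of the triazine is the pyridine nitrogen, next to C8. As its zero a barrier has the separated molecules; the geometries are those optimised in the gas phase, and a solvent model enters by single-point energies on them; the level is B3LYP-D3(BJ)/def2-SVP throughout, and the kind of energy is electronic. This step has a barrier of 21.0 kcal/mol in a conductor-like polarizable continuum model of acetonitrile and one of 22.1 kcal/mol in the SMD (solvation model based on density) continuum model of acetonitrile, and the shift is +1.1 kcal/mol. Looking at all 208 counted steps of this class, the shifts centre on a median of +0.9 kcal/mol, with eight of ten inside +0.4 kcal/mol to +1.4 kcal/mol; this step, itself counted, lies within that span. If a further step of this class is in question, its barrier in the conductor-like model of acetonitrile plus 0.9 kcal/mol stands for the one in the SMD model of acetonitrile; the margin that goes with the estimate is 0.5 kcal/mol, the span's greatest distance from the median; the margin takes up the spread of the shift: how near a continuum model comes to a real solvent is another matter; the margin of this class is larger than half of its median shift (0.5 kcal/mol against 0.9 kcal/mol): in eight of ten counted steps the barrier shifts the same way, by +0.4 kcal/mol at one end and +1.4 kcal/mol at the other. On the present step 21.0 kcal/mol plus 0.9 kcal/mol comes out at 21.9 kcal/mol; the barrier computed in the SMD model of acetonitrile is 22.1 kcal/mol, a distance of 0.2 kcal/mol, inside the margin; the barrier in the conductor-like model of acetonitrile, left as it is, lies 1.1 kcal/mol from the value computed in the SMD model of acetonitrile.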